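Which bonds have to be made and which broken can be read, by atom label, from the reaction as drawn: `C[O:1][C@:9]1(C)O[O:4][C:6]1(C)C>>C[O:1][C:6](C)(C)[C:9]1(C)O[O:4]1`. The steps of one class all share one pattern of changing bonds between the same elements; in this step two carbon-oxygen bonds form and two carbon-oxygen bonds break; the members are steps that start from one molecule, taken from two public data sets and computed anew. In the steps of one class the same bonds change and the same ones share an atom; the members have at most 9 non-hydrogen atoms.

C9-O4 forms, C6-O1 forms, C9-O1 breaks and C6-O4 breaks. The reactant is a neutral dioxetane, a saturated ring of four atoms: C9, an unlabelled oxygen, O4 and C6 in that order, with the peroxide link between the two oxygens and C6 bonded directly to C9. C9 carries a methyl group and the methoxy group, and it is drawn as a stereocentre with a set configuration. C6 carries two methyl groups. O1 is the methoxy oxygen, bound to C9 and to its own methyl carbon. O4 is bound to C6 and to the unlabelled ring oxygen.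

The product holds a new ring of three atoms, a dioxirane, made up of C9 and the two peroxide oxygens. C9 now bears those two ring oxygens, its methyl group and C6, and its stereo mark is gone from the drawing. C6 now stands outside the ring and bears the methoxy group through O1, two methyl groups and C9. The reacting atoms form a ring of four atoms at the saddle point.

In this class one molecule passes through the saddle point; level, geometries and harmonic frequencies: B3LYP-D3(BJ)/def2-SVP; an ideal gas, 298.15 K, 1 atm; barriers count from the minimum at the reactant end of the path. To reach a free energy of activation the electronic barrier is corrected for zero-point energy, for thermal enthalpy and, through minus the temperature times its change, for entropy. In free energy the barrier of this step reads 64.1 kcal/mol, in electronic energy 67.6 kcal/mol: they differ by the correction, -3.5 kcal/mol. Taken alone the entropy term amounts to -0.9 kcal/mol; with one molecule, translation is kept and rotation nearly so, and what changes is vibration. 127 steps of the class are counted: their median correction is -3.5 kcal/mol, and four of five run from -4.9 kcal/mol to -2.6 kcal/mol; this step's correction lies inside that range. A margin of 1.4 kcal/mol around the electronic barrier less 3.5 kcal/mol took in at least four in five of these steps: keep it for a further step. For this step the median correction gives 64.1 kcal/mol, the computed barrier 64.1 kcal/mol: a gap of 0.0 kcal/mol, inside the margin.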